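`CC(C)/[CH:9]=[S+:5]/[O-:1].C/[CH:2]=[CH:4]/C(F)(F)F`

Take C9-C4 and O1-C2, the two bonds you have to make, and read them off the reaction as drawn: `CC(C)/[CH:9]=[S+:5]/[O-:1].C/[CH:2]=[CH:4]/C(F)(F)F>>CC(C)[C@H:9]1[S:5][O:1][C@H:2](C)[C@H:4]1C(F)(F)F`. As drawn, from left to right, this step is a 1,3-dipolar cycloaddition of a sulfine (a thiocarbonyl oxide) to an alkene. This sulfine has two forms, and this step starts from the one with the larger group on carbon across from the oxygen; its barrier and reaction energy count from that form alone. What is each molecule? The sulfine `CC(C)/[CH:9]=[S+:5]/[O-:1]` has C9 double-bonded to S5, and S5 singly bonded to O1. S5 carries the formal positive charge and O1 the formal negative charge. C9 bears one hydrogen and an isopropyl group. The alkene `C/[CH:2]=[CH:4]/C(F)(F)F` has a double bond between C2 and C4, and each of these carbons bears one hydrogen. C2 holds the methyl group and C4 the trifluoromethyl group. What has to give way? C9-S5 drops to a single bond, and C4-C2 drops to a single bond as well. What do you get? The product `CC(C)[C@H:9]1[S:5][O:1][C@H:2](C)[C@H:4]1C(F)(F)F` is a five-membered ring running C9, S5, O1, C2, C4 and back to C9. It carries no formal charges, and C9, C2 and C4 are stereocentres as drawn. Which transition state is this? It is the exo one, with methyl as the reference group. Barriers are heights above the separated molecules; the barriers told here are electronic energies, all at B3LYP-D3(BJ)/def2-SVP; nothing was optimised in a solvent model: the gas-phase geometries are kept, and the energy in such a model is computed on them as they are. In the gas phase this step's barrier is 5.5 kcal/mol; in a conductor-like polarizable continuum model of toluene it is 7.2 kcal/mol: the change of medium shifts the barrier by +1.7 kcal/mol. Taking the 492 counted steps of the class together, the shifts centre on a median of +1.3 kcal/mol, with eight of ten inside +0.7 kcal/mol to +1.9 kcal/mol; this step is one of the counted; it lies within that span. For a further step that belongs to this class, to get the barrier in the conductor-like model of toluene, add 1.3 kcal/mol to the one in the gas phase, plus or minus 0.6 kcal/mol (so far does the span reach from its median); that margin is on the change of medium alone. For the step at hand, 5.5 kcal/mol plus 1.3 kcal/mol gives 6.8 kcal/mol; the calculation in the conductor-like model of toluene gives 7.2 kcal/mol, and that leaves 0.4 kcal/mol, inside the margin; with nothing added the gap would be 1.7 kcal/mol. Oxidised sulfur needs a larger basis than def2-SVP. B3LYP-D3(BJ)/def2-SVP puts this step's gas-phase barrier too low: on the same geometries ωB97M-V/def2-TZVP gives 17.9 kcal/mol.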